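`FC(F)(F)[C:9]#[N+:1][O-:6].FC(F)(F)Oc1ccc([C:5]#[N:2])cc1`

Start with the ring of reacting atoms: at the saddle point five atoms make it up, C9, N1, O6, C5 and N2, and the reaction as drawn is `FC(F)(F)[C:9]#[N+:1][O-:6].FC(F)(F)Oc1ccc([C:5]#[N:2])cc1>>FC(F)(F)Oc1ccc(-[c:5]2[o:6][n:1][c:9](C(F)(F)F)[n:2]2)cc1`. As drawn, from left to right, this step is a 1,3-dipolar cycloaddition of a nitrile oxide to a nitrile.

Two molecules go in, and every atom of both ends up in the one product, with nothing lost. The nitrile oxide is `FC(F)(F)[C:9]#[N+:1][O-:6]`: a chain of C9, N1 and O6, with C9 triple-bonded to N1, a formal plus charge on N1 and a formal minus charge on O6. C9 carries a trifluoromethyl group as its one substituent. N1 has only its bonds to C9 and O6, and O6 is a terminal atom bonded to N1 alone.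

The nitrile is `FC(F)(F)Oc1ccc([C:5]#[N:2])cc1`: a benzene ring with a cyano group on one carbon and a trifluoromethoxy group on the carbon opposite, in the para position. C5 is the cyano carbon, bonded to the benzene ring and triple-bonded to N2, and N2 is a terminal atom with no substituent. Neither C5 nor N2 carries a formal charge.

Two bonds form between the molecules. C9-N2 is a new bond joining the carbon of the nitrile oxide to the nitrogen of the nitrile, and O6-C5 is a new bond joining the oxygen of the nitrile oxide to the carbon of the nitrile. C9-N1 goes from a triple bond to a double bond, and N2-C5 does the same. N1-O6 is drawn as a single bond on both sides of the arrow. The trifluoromethoxy group and the benzene ring are drawn the same on both sides too.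

The product is `FC(F)(F)Oc1ccc(-[c:5]2[n:2][c:9](C(F)(F)F)[n:1][o:6]2)cc1`. New in it is a five-membered ring of O6, N1, C9, N2 and C5, uncharged as drawn, with C9 bearing the trifluoromethyl group and C5 bearing the benzene ring.

Both barriers count from the separated molecules, at B3LYP-D3(BJ)/def2-SVP, with geometries and harmonic frequencies of that level, as ideal gases at 298.15 K and 1 atm each; in this class two molecules meet at the saddle point. Added here are the changes in zero-point energy and thermal enthalpy and the entropy term, which is minus the temperature times the change in entropy. This reaction's barrier: 9.5 kcal/mol in electronic energy, 22.0 kcal/mol in free energy; the correction is +12.5 kcal/mol. Two molecules become one unit at the saddle point, so free motion turns into vibration: the entropy term alone comes to +12.5 kcal/mol. 56 reactions counted for the class: a median correction of +12.7 kcal/mol, four in five between +11.7 kcal/mol and +13.6 kcal/mol; here it lies inside that range. A margin of 1.0 kcal/mol around the electronic barrier plus 12.7 kcal/mol took in at least four in five of these reactions: keep it for a further reaction. For this reaction the sum is 22.2 kcal/mol, the computed barrier 22.0 kcal/mol: a gap of 0.2 kcal/mol, inside the margin.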